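`C[Si](C)(C)[C-:9]([CH:2]=[CH2:3])[N+:5](C)=[CH2:8]>>C[Si](C)(C)[C:9]1=[CH:2][CH2:3][CH2:8][N:5]1C`

`CC(=O)c1ccc([C-:9]([CH:2]=[CH2:3])[N+:5](C)=[CH2:8])cc1>>CC(=O)c1ccc([C:9]2=[CH:2][CH2:3][CH2:8][N:5]2C)cc1`

The two reactions shown share their class: either one, taken from left to right as drawn, is a 1,5-electrocyclisation of a C-vinyl azomethine ylide.

One group is swapped, and that is the whole difference between the drawings: the trimethylsilyl member has a trimethylsilyl group on C9, and the 4-acetylphenyl member has a 4-acetylphenyl group there. In the trimethylsilyl member, silicon is the atom attached to C9. In the 4-acetylphenyl member, a carbon of the benzene ring is attached to C9, and the acetyl group stands on the ring carbon opposite that one.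

On the left-hand side of each reaction stands an open chain with two formal charges, negative on C9 and positive on N5. C2 and C3 are the two carbons of a vinyl group on C9, and N5 carries a methyl group and a double bond to the methylene carbon C8. On the right-hand side of each reaction stands a neutral ring of five atoms, one of them nitrogen.

In both members, the right-hand side has one bond that the left-hand side lacks: C8-C3, which closes the ring. C9-C2 rises to a double bond. N5-C8 drops to a single bond, and C2-C3 drops to a single bond. The two formal charges are gone.

The changed group sits on C9 on both sides. On the left-hand side C9 is the charged carbon between N5 and C2; on the right-hand side it is a ring carbon, double-bonded to C2 and joined to N5. The group therefore sits directly on an atom whose bond to C2 changes, and C9 lies two bonds from C3 and two bonds from C8.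

Reactants and products keep the structures optimised at B3LYP-D3(BJ)/def2-SVP, at whichever level their energy is computed; gas phase and electronic energy are common to the four reaction energies; a difference of 1.0 kcal/mol or less is too close to call; above that, the lower reaction energy is the more negative or less positive one; either member's reaction energy is a difference between the reactant and the product, each at its lowest located minimum: right-hand side less left-hand side.

Taken at B3LYP/def2-SVP, the reaction energy is -41.7 kcal/mol in the trimethylsilyl member's case and -38.2 kcal/mol in the 4-acetylphenyl member's: a difference of 3.5 kcal/mol, and the trimethylsilyl member lies lower.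

The reaction energies at B3LYP-D3(BJ)/def2-SVP are -41.0 kcal/mol (the trimethylsilyl member) and -37.4 kcal/mol (the 4-acetylphenyl member), so that the trimethylsilyl member lies 3.6 kcal/mol lower.

Subtracting the trimethylsilyl member's reaction energy from the 4-acetylphenyl member's gives the energy of a formal exchange: the 4-acetylphenyl member's reaction forwards, the trimethylsilyl member's backwards.

The shifts from B3LYP/def2-SVP to B3LYP-D3(BJ)/def2-SVP are +0.7 kcal/mol (the trimethylsilyl member) and +0.8 kcal/mol (the 4-acetylphenyl member); the difference was +3.5 kcal/mol and becomes +3.6 kcal/mol: a change of 0.1 kcal/mol.

From 112 reactions of this class 154 pairs were formed and counted: a pair's difference changes by a median of 0.2 kcal/mol, against 0.6 kcal/mol for a reaction energy alone, both as sizes; in eight pairs out of ten the change is 0.8 kcal/mol or less; a lower member can be named at B3LYP/def2-SVP in 129 pairs: at B3LYP-D3(BJ)/def2-SVP the same member is lower in 126, the other in none, and the call is too close in 3; this pair was itself counted for the class.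

If a further pair from the class is to be judged, take the difference at B3LYP-D3(BJ)/def2-SVP to be its value at B3LYP/def2-SVP: within 0.8 kcal/mol of that value eight times out of ten; the lower member stays the lower in 126 of 129 pairs that can be ranked; a difference changes by 0.2 kcal/mol in the median, a reaction energy on its own shifts by 0.6 kcal/mol: at least twice as much; agreement between the two settings is counted; the accuracy of either level is a separate matter.

In this pair the difference changes by 0.1 kcal/mol, within the rule's 0.8 kcal/mol; and the trimethylsilyl member keeps the lower reaction energy from B3LYP/def2-SVP to B3LYP-D3(BJ)/def2-SVP.

How often such an estimate holds was counted on some computed cases of the class; for further cases it may hold less often.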